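Let us begin with what sits where, with the whole reaction on the board: `C[C:6]#[N+:2][CH2-:5].c1ccc(S[CH:3]=[CH2:7])cc1>>C[C:6]1=[N:2][CH2:5][CH2:7][C@H:3]1Sc1ccccc1`. On the left, C6 carries a methyl group and is joined to N2, and N2 leads on to C5, a bare methylene end. On the alkene, C3 bears the sulfur with its phenyl ring, and C7 is a terminal methylene. Two bonds form, C6-C3 and C5-C7. C3-C7 drops to a single bond, and C6-N2 drops from a triple to a double bond. The drawn product holds a five-membered ring.

As drawn, from left to right, this step is a 1,3-dipolar cycloaddition of a nitrile ylide to an alkene.

How high should the step stand? The forecaster reasoned that nitrile ylides are very reactive dipoles that react fastest with electron-poor alkenes. It thought that a vinyl sulfide is mildly electron-rich and should raise the barrier somewhat. It argued that the sulfur group should lower the distortion cost on the alkene side. As for the energy released, the forecaster reasoned that a formally zwitterionic dipole and a carbon-carbon pi bond are traded for two new sigma bonds and a cyclic imine. It concluded that this exchange should be exothermic.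

Now we need a common footing for the energies. Unless the sentence names something else, read every energy as electronic energy at ωB97M-V/def2-TZVP on geometries from B3LYP-D3(BJ)/def2-SVP in the gas phase and every barrier as measured from the separated molecules.

The calculation places the saddle point at a 3.4 kcal/mol barrier at ωB97M-V/def2-TZVP//B3LYP-D3(BJ)/def2-SVP in the gas phase, in electronic energy, above the separated molecules. The blind forecast of 11.0 kcal/mol for the barrier in electronic energy above the separated molecules at ωB97M-V/def2-TZVP//B3LYP-D3(BJ)/def2-SVP in the gas phase lies 7.6 kcal/mol over the calculated value.

Let us walk along the kinds of energy from there, keeping the same saddle point and the same zero. First comes a 4.5 kcal/mol barrier at ωB97M-V/def2-TZVP//B3LYP-D3(BJ)/def2-SVP in the gas phase, in electronic energy with zero-point energy, above the separated molecules. Then we write down a 4.1 kcal/mol barrier at ωB97M-V/def2-TZVP//B3LYP-D3(BJ)/def2-SVP in the gas phase, in enthalpy, above the separated molecules. The next line on the board is a 16.4 kcal/mol barrier at ωB97M-V/def2-TZVP//B3LYP-D3(BJ)/def2-SVP in the gas phase, in free energy (harmonic, 1 atm), above the separated molecules. The treatment of the low modes gives a 17.4 kcal/mol barrier at ωB97M-V/def2-TZVP//B3LYP-D3(BJ)/def2-SVP in the gas phase, in free energy (low modes after Grimme, 1 atm), above the separated molecules.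

A standard state names the concentration to which a free energy refers, and for dissolved species that is a fixed molar amount in each litre, where a gas is referred to a fixed pressure.

On that molar footing we find a 14.6 kcal/mol barrier at ωB97M-V/def2-TZVP//B3LYP-D3(BJ)/def2-SVP in the gas phase, in free energy (harmonic, 1 M), above the separated molecules. With the low modes treated as before, we arrive at a 15.5 kcal/mol barrier at ωB97M-V/def2-TZVP//B3LYP-D3(BJ)/def2-SVP in the gas phase, in free energy (low modes after Grimme, 1 M), above the separated molecules.

What about the zero itself? The two partners can also meet in a complex, and we may start the count there. That count gives a 10.2 kcal/mol barrier at ωB97M-V/def2-TZVP//B3LYP-D3(BJ)/def2-SVP in the gas phase, in electronic energy, above the complex of the two partners. Its free-energy partner on the board is an 11.3 kcal/mol barrier at ωB97M-V/def2-TZVP//B3LYP-D3(BJ)/def2-SVP in the gas phase, in free energy (low modes after Grimme, 1 M), above the complex of the two partners. Counted from the complex of the two partners the barrier in electronic energy at B3LYP-D3(BJ)/def2-SVP in the gas phase is 8.6 kcal/mol higher than counted from the separated molecules. One caution: in a basis of this size each partner borrows the other's basis functions once the two are close, which lowers the complex and the transition state by a few kcal/mol against the separated molecules (basis-set superposition).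

Now to where the step leads. The path ends with a -70.9 kcal/mol reaction energy at ωB97M-V/def2-TZVP//B3LYP-D3(BJ)/def2-SVP in the gas phase, in electronic energy, between the minima at the two ends of the path. The geometry level gives a -63.1 kcal/mol reaction energy at B3LYP-D3(BJ)/def2-SVP in the gas phase, in electronic energy, between the minima at the two ends of the path. The relaxed molecules show a -80.0 kcal/mol reaction energy at ωB97M-V/def2-TZVP//B3LYP-D3(BJ)/def2-SVP in the gas phase, in electronic energy, between the separate, relaxed molecules of the two sides. The blind forecast of -62.0 kcal/mol for the reaction energy in electronic energy between the separate, relaxed molecules of the two sides at ωB97M-V/def2-TZVP//B3LYP-D3(BJ)/def2-SVP in the gas phase lies 18.0 kcal/mol over the calculated value.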